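`CC(C)(C)[N+:5]([BH3-:7])=[C:1](C)C>>CC(C)(C)[N:5]([BH2:7])[CH:1](C)C`

`C[C:1](C)=[N+:5](C1CC1)[BH3-:7]>>C[CH:1](C)[N:5](C1CC1)[BH2:7]`

The two reactions drawn here belong to one class: read from left to right, each is a hydride shift from boron to carbon in the Lewis adduct of a borane and an imine.

The single change between the two structures is the group on N5: a tert-butyl group in the tert-butyl member, a three-membered carbon ring in the cyclopropyl member. Everything else is drawn alike. Each reactant is an imine whose nitrogen N5 is bonded to boron: N5 carries a formal plus charge and a double bond to C1, and B7 carries a formal minus charge and three hydrogens, one of them H7. C1 bears two methyl groups. In both reactions the H7-C1 bond forms and the B7-H7 bond breaks, and C1-N5 drops to a single bond. The varied group sits on N5, the atom between C1 and B7, one end of C1-N5. Each product is neutral: N5 has single bonds to the varied group, to B7, which keeps two hydrogens, and to C1, which now bears the former H7 and the two methyl groups.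

Two barriers that lie 1.0 kcal/mol or less apart count as too close to call; the barriers are given at B3LYP-D3(BJ)/def2-SVP, in the gas phase, all of them; for either member a barrier is the height above the reactant at its lowest located minimum; one set of geometries, from B3LYP-D3(BJ)/def2-SVP, serves both kinds of energy, and the harmonic frequencies come from there too; the zero-point-corrected energy is the electronic energy plus the zero-point energy of the harmonic vibrations.

The tert-butyl member comes to a barrier of 21.2 kcal/mol in electronic energy, the cyclopropyl member to one of 25.4 kcal/mol: the tert-butyl member has the lower barrier, by 4.2 kcal/mol.

The tert-butyl member's barrier stands at 19.2 kcal/mol and the cyclopropyl member's at 24.3 kcal/mol in the zero-point-corrected energy; the tert-butyl member's is the lower by 5.1 kcal/mol.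

The barriers move by -2.0 kcal/mol for the tert-butyl member and by -1.1 kcal/mol for the cyclopropyl member between electronic energy and the zero-point-corrected energy; the cyclopropyl member's barrier less the tert-butyl member's makes a gap of +4.2 kcal/mol before the change and of +5.1 kcal/mol after, a move of 0.9 kcal/mol.

Over 130 counted pairs, made of 95 reactions of this class, the median size of a barrier's move is 1.4 kcal/mol, that of a gap's move 0.2 kcal/mol; 0.4 kcal/mol or less is the move of eight gaps in ten; 83 of the pairs have a gap that is called in electronic energy: in the zero-point-corrected energy the order is kept in 80 of these, turned round in none and too close to call in 3; this pair is one of those counted.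

Should a further pair of this class come up, the gap in electronic energy carries over to the zero-point-corrected energy as it is, within 0.4 kcal/mol in eight cases of ten; a barrier by itself moves by 1.4 kcal/mol in the median, at least twice as far as a gap (0.2 kcal/mol); how true the harmonic treatment is lies outside these numbers.

Worked on this pair: a move of 0.9 kcal/mol, beyond the allowance of 0.4 kcal/mol; the order of the two holds, with the tert-butyl member the lower in electronic energy as in the zero-point-corrected energy.

How often such an estimate holds was counted on some computed cases of the class; for further cases it may hold less often.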